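How does the silicon group get from one end of the chain to the other in `C[SiH2:7][CH2:5]/[CH:9]=[CH:1]/c1ccc(Br)cc1>>C[SiH2:7][C@@H:1](c1ccc(Br)cc1)[CH:9]=[CH2:5]`?

Start with the bonds: Si7-C1 has to form and Si7-C5 has to break. The step drawn here, read from left to right, is a 1,3-silyl shift of an allylsilane. Now look at what sits around those atoms. Si7 carries a methyl group and two hydrogens and is bonded to the methylene carbon C5. C5 is joined to C9, and C9 is doubly bonded to C1, which bears the bromine-substituted benzene ring. In the product, Si7 stands on C1. C5-C9 rises to a double bond and C9-C1 drops to a single bond. Two questions are open now. Does Si7 let go of C5 before it has taken hold of C1, or do both happen in step? And where does the charge go while silicon crosses over?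

Take the saddle point, which has a single imaginary frequency of 319i cm-1. The structure there shows 2.36 Å for Si7-C1 and 2.47 Å for Si7-C5 at the transition state. For comparison, the ends of the path have an Si7-C5 distance of 1.91 Å at the reactant end of the path and an Si7-C1 distance of 1.92 Å at the product end of the path. To judge how far each bond has come, bear in mind that charges are IAO charges and bond orders are Wiberg bond orders in the IAO basis, at B3LYP-D3(BJ)/def2-SVP. At the saddle point we read Si7-C1 with a bond order of 0.22 at the transition state and Si7-C5 with a bond order of 0.19. Si7-C1 has covered 24% of the way to its product bond order, while Si7-C5 has covered 81% of the way to its product bond order. Along the path Si7-C5 changes before Si7-C1. The transition state is central, and the path has a single stage.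

Now the charge. Silicon shows a charge of 0.80 e on Si7 at the reactant end of the path and a charge of 0.90 e on Si7 at the transition state. On the carbon that silicon is leaving we find a charge of -0.51 e on C5 at the reactant end of the path and a charge of -0.41 e on C5 at the transition state. On the carbon that silicon is reaching we find a charge of -0.16 e on C1 at the reactant end of the path and a charge of -0.28 e on C1 at the transition state.

How high is the climb to this saddle point? Energies are given in free energy (low modes after Grimme, 1 atm) at ωB97M-V/def2-TZVP//B3LYP-D3(BJ)/def2-SVP in the gas phase, unless something else is named, and a barrier is counted from the reactant at its lowest located minimum. The calculation gives a barrier of 48.0 kcal/mol in free energy (low modes after Grimme, 1 atm) above the reactant at its lowest located minimum at ωB97M-V/def2-TZVP//B3LYP-D3(BJ)/def2-SVP in the gas phase. And where does the step end? It ends with a 4.0 kcal/mol reaction energy in free energy (low modes after Grimme, 1 atm) between the separate, relaxed molecules of the two sides at ωB97M-V/def2-TZVP//B3LYP-D3(BJ)/def2-SVP in the gas phase.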